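The imine `[CH2:2]=[N:3]C` carries a methyl group on N3, and its other end, C2, is an unsubstituted methylene carbon. The amide `C[C:6]([NH2:7])=O` has a carbonyl carbon, C6, that bears a methyl group, the carbonyl oxygen and the amino nitrogen N7. In the product `C[C:6](=O)[CH2:2][N:3](C)[NH2:7]` the atoms C2 and C6 are joined, N7 sits on N3, and the acetyl carbon has given up its nitrogen. The labelled equation is `C[N:3]=[CH2:2].C[C:6](=O)[NH2:7]>>C[N:3]([CH2:2][C:6](C)=O)[NH2:7]`. Read off the drawings, C2-C6 forms, N3-N7 forms and C6-N7 breaks, while C2-N3 drops to a single bond. The reacting atoms C2, N3, N7 and C6 close a ring of four atoms at the transition state.

From the structures alone, a forecaster expected a demanding exchange. The forecaster reasoned that C2 and C6 are both electrophilic carbons, so that the new carbon-carbon link would have to join two centres of like character. It reasoned further that the two nitrogens would have to pair up in the same event. The amide nitrogen was thought to be a reluctant leaving group, and the forecaster judged that the barrier should therefore exceed that of ordinary additions. For the sequence, the forecaster pictured the carbon-carbon contact as the opening move, with C6 expected to become tetrahedral-like while charge separates. Only then, the forecaster thought, would the amide bond stretch and N7 swing across to N3. The forecaster concluded that the transition state should lie toward the product side, since the heavy-atom reorganisation would already be committed there. It reasoned that such uneven bond changes should leave a flat stretch on the descent, so that the path would run in two stages through one saddle point.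

Two conventions come next: bond orders are Wiberg bond orders in the IAO basis, and energies are given in electronic energy at B3LYP-D3(BJ)/def2-SVP in the gas phase, unless something else is named, and a barrier is counted from the complex of the two partners. What does the four-membered arrangement look like just past the top of the profile? In the calculation, 51% into the stretch of the path in which the bonds change, the electronic energy at B3LYP-D3(BJ)/def2-SVP in the gas phase stands at 77.5 kcal/mol above the complex of the two partners; C2-C6 is 1.71 Å long (bond order 0.73), N3-N7 is 1.81 Å long (0.71), C6-N7 is 1.62 Å long (0.68). All three changing bonds can be inspected side by side there. The sequence of the carbon-carbon bond and the amide bond is settled along the path: the blind forecast that C2-C6 would change before C6-N7 along the path holds: along the path C6-N7 lags behind C2-C6. On the location of the saddle point, the forecast that the transition state would be late does not hold: judged by how far the bond changes have come, the transition state is central. The forecast that the path would run in two stages does not hold: along the path the bonds change in one stage.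

The remaining place to inspect is the product end of the stretch, where the question is how much is left of the old amide bond and where the energy stands. At that end, 99% into the stretch of the path in which the bonds change, the electronic energy at B3LYP-D3(BJ)/def2-SVP in the gas phase stands at 34.3 kcal/mol above the complex of the two partners; C2-C6 is 1.55 Å long (bond order 0.93), N3-N7 is 1.42 Å long (1.01), C6-N7 is 2.13 Å long (0.14).

How high is the top of the profile? The optimised saddle point corresponds to a barrier in electronic energy above the complex of the two partners at B3LYP-D3(BJ)/def2-SVP in the gas phase that comes to 80.6 kcal/mol. A single-point energy on the same geometries yields a barrier in electronic energy above the complex of the two partners at ωB97M-V/def2-TZVP//B3LYP-D3(BJ)/def2-SVP in the gas phase that comes to 84.6 kcal/mol. As for the height, the blind forecast of 45.0 kcal/mol for the barrier in electronic energy above the complex of the two partners at B3LYP-D3(BJ)/def2-SVP in the gas phase was 35.6 kcal/mol too low.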